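In `[H]/N=[C:8](/N)[C:4](=[O:2])[NH:9]O>>[O+:2]#[C-:4].[H]/N=[C:8](/N)[NH:9]O`, N9-C8 has to form, while C4-C8 and N9-C4 have to break. C4-O2 is drawn as a double bond on the left and as a triple bond on the right.

A class means here the same pattern of bonds that form, break or change their order, between the same elements; its members are steps of two public data sets, computed anew.

What is the reactant? `[H]/N=[C:8](/N)[C:4](=[O:2])[NH:9]O` is one open-chain, uncharged molecule, and its backbone runs C8, C4, N9. C8 bears a double bond to a nitrogen that carries one hydrogen, and a single bond to an amino group. C4 is a carbonyl carbon: it has its double bond to O2 and single bonds to C8 and N9. N9 bears one hydrogen and a hydroxy group.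

What leaves the molecule? C4 and O2 depart as one unit, `[C-:4]#[O+:2]`, which is carbon monoxide. Its two atoms have a triple bond between them and no other neighbour, with a positive formal charge on O2 and a negative one on C4.

What remains? The remainder is `[H]/N=[C:8](/N)[NH:9]O`, and what is new in it is the N9-C8 bond. C8 now bears three nitrogens, and N9 is bonded to C8 in place of C4. No hydrogen changes its atom between the two sides as drawn.

What do the reacting atoms form at the saddle point? There, C4, C8 and N9 form a three-membered ring. O2, the fourth labelled atom, lies outside that ring, and so does the C4-O2 bond.

Gas phase, electronic energies, barriers from the minimum at the reactant end of the path; the geometries come from B3LYP-D3(BJ)/def2-SVP. From B3LYP/def2-SVP to B3LYP-D3(BJ)/def2-SVP this step's barrier goes from 85.6 kcal/mol to 85.0 kcal/mol: by -0.6 kcal/mol. Of its class 58 steps are computed alike: for them that move has a median of -0.6 kcal/mol, and eight of ten lie between -1.3 kcal/mol and -0.1 kcal/mol: this step lies inside that span. The barrier at B3LYP/def2-SVP with the class's median added came within 0.7 kcal/mol of the barrier at B3LYP-D3(BJ)/def2-SVP in eight of ten or more of these steps: allow for as much on a next step of the class. On this step itself 85.6 kcal/mol with the median added gives 85.0 kcal/mol, 0.0 kcal/mol from the 85.0 kcal/mol at B3LYP-D3(BJ)/def2-SVP: within that allowance; taken as it is, the barrier at B3LYP/def2-SVP misses that at B3LYP-D3(BJ)/def2-SVP by 0.6 kcal/mol; this step is one of the 58 steps counted.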